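The bonds to be made and broken are read off the named atoms of the reaction as drawn: `OC(O)[OH:5].C=[CH:3][CH:7]=O>>O=[CH:7][O:5]C(O)O.C=[CH2:3]`. The class of this step gathers steps that start from two molecules, drawn from a public data set and recomputed at one level, in each of which, as here, a carbon-hydrogen bond forms, a carbon-oxygen bond forms, a carbon-carbon bond breaks and a hydrogen-oxygen bond breaks. The sorting looks at the changing bonds and at which of them share an atom, at nothing beyond in the molecules; the members hold up to 10 non-hydrogen atoms.

The molecule `OC(O)[OH:5]` is methanetriol, a single carbon bearing three hydroxyl groups and one hydrogen; O5 is the oxygen of one of those hydroxyl groups, and H5 is the hydrogen on it. Its partner `C=[CH:3][CH:7]=O` is propenal, a chain of three carbons that starts at a terminal methylene group and ends in an aldehyde group. C3 is the inner vinyl carbon: it bears one hydrogen, is doubly bonded to the methylene carbon and is singly bonded to C7. C7 is the aldehyde carbon, bearing one hydrogen and a doubly bonded oxygen. Two bonds break in this step: O5-H5 breaks, and C7-C3 breaks, which severs the vinyl group from the aldehyde group. Two bonds form: H5-C3 forms, and O5-C7 forms. At the saddle point O5, H5, C3 and C7 form a ring of four atoms. The new bond O5-C7 gives the formate ester `O=[CH:7][O:5]C(O)O`, where O5 bears the formyl carbon C7 in place of H5. The new bond H5-C3 gives ethene, `C=[CH2:3]`, where C3 bears the former H5 in place of C7.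

Measured from the separated molecules, the two barriers share one level, B3LYP-D3(BJ)/def2-SVP, which also gave geometries and harmonic frequencies; each gas counts as ideal, 1 atm, 298.15 K; in this class two molecules meet at the saddle point. Zero-point energy, thermal enthalpy and entropy all change on the way up; the first two changes, and minus the temperature times the third, make the electronic barrier a free energy of activation. The electronic barrier of this step, 55.2 kcal/mol, becomes 66.4 kcal/mol in free energy: the correction amounts to +11.2 kcal/mol. At the saddle point the two partners travel and tumble as one body; the free motion that is lost shows in the entropy term, +13.5 kcal/mol by itself. Over 66 counted steps of the class: a median correction of +7.8 kcal/mol, +6.5 kcal/mol to +9.8 kcal/mol for four in five; this step's correction lies over that range. A margin of 2.0 kcal/mol around the electronic barrier plus 7.8 kcal/mol took in at least four in five of these steps: keep it for a further step. 55.2 kcal/mol plus 7.8 kcal/mol makes 63.0 kcal/mol; computed: 66.4 kcal/mol; the gap, 3.4 kcal/mol, lies outside the margin. This step's electronic barrier is better taken from ωB97M-V/def2-TZVP, which on the same geometries gives 63.4 kcal/mol.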